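Notes to self on this step, as drawn: `C=C1OC(=O)[C@]2([C@H](C)C=C[C@H](O)[C@@H]2O)[C@@H]1[OH:4].CN(C)c1cc[n+:6]([C:2](C)=O)cc1.CC(=O)[O-:9]>>C=C1OC(=O)[C@]2([C@H](C)C=C[C@H](O)[C@@H]2O)[C@@H]1[O:4][C:2](C)=O.CC(=O)[OH:9].CN(C)c1cc[n:6]cc1`.

On seeing these structures, the forecaster pictured the hydroxyl oxygen O4 attacking the activated carbonyl carbon C2, with acetate oxygen O9 taking H4 as a general base. The forecaster expected the charged partners to lie in a tight ion pair in the gas phase, with acetate held between the cation and the hydroxyl group by electrostatics. The forecaster reasoned that the barrier would then reflect reorganisation within that pair and not the cost of bringing the partners together. The acyl pyridinium should be a very strong electrophile, and the forecaster mistakenly credited the dimethylamino group with making the ring a good leaving group, when this donor in fact makes it a poorer one than plain pyridine. The forecaster thought that the same group would also temper the carbonyl's reactivity. Charge neutralisation should supply a strong driving force, and the forecaster reasoned that this would pull the barrier down. The forecaster argued that two penalties would push it back up slightly. The bicyclic framework and the neighbouring exocyclic enol ester should restrict the approach to the hydroxyl group, and acetate would have to give up some of its contact with the cation to reach the proton.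

At the transition state the forecaster expected much of the proton's transfer to be done, because acetate should be a powerful base in the gas phase and developing oxonium character at O4 should strongly acidify the hydroxyl group. The O4-H4 bond should be stretched as a result. The forecaster expected O4-C2 to be partly formed, with C2 pyramidalising toward a tetrahedral arrangement.

The step is an acyl transfer from an acyl pyridinium ion to an alcohol, with a carboxylate taking the proton.

The source of both geometries and energies is OrbMol v2, a neural network potential. The potential approximates ωB97M-V with def2-TZVPD. A small network trained on like steps at the potential's target DFT level corrected each electronic energy.

Gas-phase electronic energy is meant, measured from the starting minimum; at the reactant end the molecules form one complex.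

The calculation gives a barrier of 11.3 kcal/mol. The blind forecast of 11.0 kcal/mol for the barrier ended up 0.3 kcal/mol too low. Next comes a -6.1 kcal/mol reaction energy, between the two end minima, with the products still together as one complex. A single arrangement and conformer of the partners was followed, and a lower one may exist.

Now the geometry. GFN2-xTB gave the bond orders, of Wiberg's kind. On the leaving side, the optimised structures have C2-N6 measuring 1.46 Å at the reactant end of the path and C2-N6 at 1.52 Å at the saddle. The matching figure is a bond order of 0.83 for C2-N6. The acetate oxygen shows H4-O9 at 0.98 Å at the path's end and H4-O9 at 1.08 Å at the transition state. Its figure is a bond order of 0.62 for H4-O9.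

Then the new carbon-oxygen bond, which has O4-C2 measuring 1.36 Å at the path's end. Beside that stand a bond order of 0.28 for O4-C2 at the saddle and O4-C2 at 2.03 Å at the transition state. The guess of 1.75 Å for O4-C2 was 0.28 Å too short.

Then the proton's old bond, which shows O4-H4 at 1.02 Å at the path's reactant end. With it go a bond order of 0.21 for O4-H4 in the transition state and O4-H4 at 1.39 Å at the saddle point. The forecast of 1.20 Å for O4-H4 proved 0.19 Å too short. Zero-point energy is not part of the electronic energies, and a hydrogen moves in this step. The path ends with the pyridine off the carbon, and a shallow adduct in between cannot be ruled out at the reference level.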